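The forecaster saw the drawn structures, the list of bonds that change, the level of theory and the medium. It saw no number from the calculation. The step as drawn is `[H]/[N:9]=[CH:2]/[CH:6]=[CH:8]\[C:1](=O)[CH3:5]>>O=[C:1]=[CH:8][CH:6]1[NH:9][CH:2]1[CH3:5]`.

Read the left side as any chemist would. It is an open chain. N9 carries a hydrogen and is double-bonded to C2, C2 is joined to C6, C6 is double-bonded to C8, and C8 is joined to the carbonyl carbon C1, which also bears the methyl carbon C5. On the right side C5 is bonded to C2, and N9 is bonded to both C2 and C6, so a three-membered ring has closed. C6 carries C8 as a side arm, and C8, C1 and the oxygen now make up a ketene. Two bonds form, C5-C2 and C6-N9, and one breaks, C5-C1. Along the chain C1-C8 rises to a double bond, while C8-C6 and C2-N9 each drop to a single bond. The methyl group therefore moves from one end of the carbon chain to the other, and the nitrogen closes back onto C6.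

The forecaster reasoned that the new ring and the ketene would both cost energy. It expected the loss of the carbonyl and of the conjugated chain to add to that cost, though it was mistaken about the carbonyl, which survives in the ketene. It judged that so costly a step would have a late transition state. The forecaster thought the methyl shift would be the hardest part. It reasoned that a methyl group had no lone pair and no pi system to ease the move. The forecaster expected a poor migrating group over this distance to push the barrier up further. It expected C5-C1 to be largely broken at the transition state. It reasoned that the lone pair on N9 and an imine that bends easily would bring N9 close to C6 at that point. The forecaster concluded that these costs would set the height of the barrier.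

Now to the optimised structures, beginning with the bond that has to break. The path opens with a C5-C1 distance of 1.51 Å at the reactant end of the path, and the transition state has a C5-C1 distance of 2.20 Å at the transition state. The forecast of 2.15 Å for C5-C1 came out 0.05 Å too short, which counts as a hit.

The ring closure comes next. The path ends with a C6-N9 distance of 1.46 Å at the product end of the path, and the transition state has a C6-N9 distance of 2.23 Å at the transition state. The forecast of 1.95 Å for C6-N9 came out 0.28 Å too short.

The link from the methyl carbon to C2 completes the set, with a C5-C2 distance of 1.88 Å and a C5-C2 distance of 1.51 Å at the product end of the path.

The saddle point has a single imaginary frequency of 758i cm-1. Which bonds carry that motion? C5-C2 makes up 63% of the stretching of the three forming and breaking bonds in the imaginary mode, while C5-C1 makes up 34% of the stretching of the three forming and breaking bonds in the imaginary mode. C6-N9 makes up 4% of the stretching of the three forming and breaking bonds in the imaginary mode.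

Bond orders give a second view of the same structure, and by bond order is meant the Wiberg bond order in the IAO basis, by charge the IAO charge, at B3LYP-D3(BJ)/def2-SVP. The three bonds that form or break stand at C5-C2 with a bond order of 0.60 at the transition state, C6-N9 with a bond order of 0.21 and C5-C1 with a bond order of 0.30. The bonds of the chain come in with C1-C8 with a bond order of 1.24, C8-C6 with a bond order of 1.59 and C2-N9 with a bond order of 1.37.

The methyl carbon starts with -0.44 e on C5 at the reactant end of the path and reaches -0.51 e on C5 at the transition state. The carbonyl carbon it leaves starts with 0.37 e on C1 at the reactant end of the path and reaches 0.45 e on C1 at the transition state.

How far has each bond come? C5-C2 has covered 59% of the way to its product bond order, and C5-C1 has covered 70% of the way to its product bond order. C6-N9 has covered 20% of the way to its product bond order. Along the path the bonds change in one stage. The three forming and breaking bonds have made 50% of their change in bond order on average at the transition state. The step also comes with a synchronicity of 0.70 at the transition state. The blind forecast that the transition state would be late does not hold: this is a central transition state.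

That leaves the energy of the step. For this, what follows is electronic energy at ωB97M-V/def2-TZVP on geometries from B3LYP-D3(BJ)/def2-SVP in the gas phase wherever nothing else is named, with each barrier counted from the minimum at the reactant end of the path. The step has a reaction energy in electronic energy between the minima at the two ends of the path at ωB97M-V/def2-TZVP//B3LYP-D3(BJ)/def2-SVP in the gas phase that comes to 11.7 kcal/mol. The climb comes out as a 90.4 kcal/mol barrier in electronic energy above the minimum at the reactant end of the path at ωB97M-V/def2-TZVP//B3LYP-D3(BJ)/def2-SVP in the gas phase. The blind forecast of 68.0 kcal/mol for the barrier in electronic energy above the minimum at the reactant end of the path at ωB97M-V/def2-TZVP//B3LYP-D3(BJ)/def2-SVP in the gas phase came out 22.4 kcal/mol too low.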